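I start with what the forecaster could see. It had the two structures, the bonds that change, the level and the medium. It had no number from any calculation.

The reactant is `[H]/[N:2]=[C:9](/N)C[C:1](=O)[O:4]C`. The product is `C[O:4][NH:2][C:9]1(N)C[C:1]1=O`. I read the bonds off the drawing. C1-C9 forms, and a three-membered carbon ring closes. O4-N2 forms. C1-O4 breaks, so the methoxy group moves from carbon to nitrogen. C9-N2 drops to a single bond. The reacting atoms C1, O4, N2 and C9 make a ring of four atoms.

Now the forecaster's reasoning. The forecaster reasoned that nothing about this step would be favorable. It reasoned that the ester and the amidine would each give up their stabilization. The forecaster argued that a weak nitrogen-oxygen bond would be bought at the price of a strong carbon-oxygen bond. The forecaster judged that the small ring ketone of the product would be costly as well. The reaction should therefore run strongly uphill. A strongly uphill step should have a transition state that looks like the product, so the forecaster guessed a late one. The forming bonds were expected to be fairly short there. The forecaster thought that C1 and C9 would already lie close in so small a ring, so it guessed a tighter distance than an ordinary ring closure would show. The new nitrogen-oxygen contact was expected to be only moderately longer than its final value. The forecaster also reasoned that the nitrogen lone pair would have to attack an oxygen that should be a poor target. The barrier was expected to be very high, above what a simple cyclization would cost.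

I turn to the calculation, geometry before energy. The calculation gives a saddle point with 1.66 Å for C1-C9 and 1.83 Å for O4-N2 and 1.97 Å for C1-O4 at the transition state. At the other end I find C1-C9 measuring 1.49 Å at the product end of the path and O4-N2 measuring 1.43 Å. The saddle point carries a single imaginary frequency of 743i cm-1. As for the course of the path, the path has a single stage.

How far have the bonds changed? A convention comes in here: the charges are IAO charges and the bond orders are of Wiberg's kind, in the IAO basis, at B3LYP-D3(BJ)/def2-SVP. By that count, on average the three forming and breaking bonds stand at 63% of their change in bond order at the transition state. For the two forming bonds, the bond order of C1-C9 at the transition state, 0.58, and that of O4-N2, 0.55, are about the same.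

Now I need energies, and they need a convention too: the level is ωB97M-V/def2-TZVP//B3LYP-D3(BJ)/def2-SVP in the gas phase and the energies are given in electronic energy, unless something else is named; a barrier is counted from the minimum at the reactant end of the path. The calculation gives a reaction energy of 94.4 kcal/mol in electronic energy between the minima at the two ends of the path at ωB97M-V/def2-TZVP//B3LYP-D3(BJ)/def2-SVP in the gas phase. The climb comes out as a 131.5 kcal/mol barrier in electronic energy above the minimum at the reactant end of the path at ωB97M-V/def2-TZVP//B3LYP-D3(BJ)/def2-SVP in the gas phase.

I go through the guesses one by one. On the look of the saddle point: the blind forecast that the transition state would be late holds: this is a late transition state. On the carbon-carbon distance: the blind forecast of 2.05 Å for C1-C9 at the transition state came out 0.39 Å too long. On the nitrogen-oxygen distance: the forecast of 1.85 Å for O4-N2 came out 0.02 Å too long, which counts as a hit. On the height of the climb: the blind forecast of 72.0 kcal/mol for the barrier in electronic energy above the minimum at the reactant end of the path at ωB97M-V/def2-TZVP//B3LYP-D3(BJ)/def2-SVP in the gas phase came out 59.5 kcal/mol too low.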